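The drawn structures, for my own later use: `Cc1ccc2c(c1CO)[C@@](C)(C[OH:4])C[C@@]2(C)CO.CN(C)c1cc[n+:8]([C:3](C)=O)cc1.CC(C)C(=O)[O-:1]>>Cc1ccc2c(c1CO)[C@@](C)(C[O:4][C:3](C)=O)C[C@@]2(C)CO.CC(C)C(=O)[OH:1].CN(C)c1cc[n:8]cc1`. On the left, the substrate carries three hydroxymethyl groups, and O4-H4 is the hydroxyl of one of them. The acetyl dimethylaminopyridinium has the acetyl carbon C3 bonded to the ring nitrogen N8, which bears the positive charge. The isobutyrate bears its negative charge on O1. On the right, O4 is bonded to C3 in an ester group, O1 carries the former H4, and N8 is a neutral ring nitrogen. So O4-C3 and H4-O1 form, while C3-N8 and O4-H4 break.

What happens here is an acyl transfer from an acyl pyridinium ion to an alcohol, with a carboxylate taking the proton.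

The forecaster had the drawings, the changing bonds, the method and the questions, but no number. The forecaster pictured the reactants in the gas phase as a tight contact ion pair. The attack on C3 would have to partly reorganise that electrostatic stabilisation. The forecaster reasoned that C3 was a very strong electrophile and that the carboxylate was well placed. It argued that charge separation would not grow because the base would stay close to the cationic ring. The dimethylamino group was expected to temper the electrophilicity of C3 and raise the barrier slightly. The position of the hydroxyl group next to a quaternary ring carbon was expected to add some cost.

For the transition state, the forecaster reasoned that O4 would need substantial alkoxide character to add to C3. A bare carboxylate in the gas phase should be a strong base, and the developing bond to the cationic acyl group should make the hydroxyl proton much more acidic. The forecaster concluded that the proton should stand past the midpoint and closer to O1.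

Now the calculation.

The neural network potential OrbMol v2 provided both energies and geometries. The potential was built to copy ωB97M-V with def2-TZVPD. The electronic energies were corrected by a small network taught on related steps at the potential's target DFT level.

Gas-phase electronic energy is meant, measured from the path's first minimum; at the reactant end the molecules lie together as one complex.

The calculation assigns this step a 5.1 kcal/mol barrier. The blind forecast of 10.0 kcal/mol for the barrier turned out 4.9 kcal/mol too high. For the step as a whole there is a -21.5 kcal/mol reaction energy from start to end of the path, the products staying together as one complex. The barrier counts from one arrangement and conformer of the partners, and a lower one may exist.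

Next, the bonds. The Wiberg bond orders are those of GFN2-xTB. The new carbon-oxygen bond shows an O4-C3 length of 1.36 Å at the product end of the path. Against that stands O4-C3 measuring 1.88 Å at the saddle point, with a bond order of 0.39 for O4-C3. The bond to the pyridine nitrogen shows a C3-N8 length of 1.47 Å in the path's first minimum. Beside it comes C3-N8 measuring 1.54 Å at the transition state, with a bond order of 0.81 for C3-N8.

Now the proton, between O4 and O1. The bond to the carboxylate oxygen shows H4-O1 measuring 0.98 Å at the path's end. Beside it comes a bond order of 0.37 for H4-O1 at the saddle point, with an H4-O1 separation of 1.26 Å at the saddle. The guess of 1.10 Å for H4-O1 turned out 0.16 Å too short. The old hydroxyl bond shows O4-H4 at 1.00 Å at the start of the path. Next to it stands a bond order of 0.47 for O4-H4 in the transition structure, with O4-H4 of length 1.16 Å at the transition state. The forecast of 1.36 Å for O4-H4 proved 0.20 Å too long. Zero-point energy is missing from the electronic energies, while a hydrogen moves in this step. The path ends with the pyridine off the carbon, and a shallow adduct in between cannot be ruled out at the reference level.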